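`C/[CH:7]=[CH:5]\[O:6][B:3](C)C.[CH2:4]=[O:2]>>C[C@@H:7]([CH:5]=[O:6])[CH2:4][O:2][B:3](C)C`

`CS/[C:5](=[CH:7]/C)[O:6][B:3](C)C.[CH2:4]=[O:2]>>CS[C:5]([C@H:7](C)[CH2:4][O:2][B:3](C)C)=[O:6]`

The two reactions shown share their class: either one, taken from left to right as drawn, is an aldol addition of a boron enolate to an aldehyde over a ring of six in which boron passes from the enolate's oxygen to the aldehyde's.

A single change separates the two structures: the hydrogen on C5 in the hydrogen member is a methylthio group, bound through sulfur, in the methylthio member. On the left-hand side of each reaction stand two molecules. One is the boron enolate, in which C5 is double-bonded to C7, C7 carries a methyl group, and O6 links C5 to B3, a boron with two methyl groups. The other is formaldehyde, with its double bond between C4 and O2. On the right-hand side stands one molecule, with a carbonyl at C5: an aldehyde in the hydrogen member, a thioester in the methylthio member. The right-hand side has two bonds that the left-hand side lacks: C7-C4 forms and B3-O2 forms. O6-B3 breaks. In both members C7-C5 drops to a single bond, O2-C4 drops to a single bond, and C5-O6 rises to a double bond. The changed group sits directly on C5 on each side, an atom whose bonds to C7 and O6 change; the methyl of the methylthio group lies further off, beyond sulfur.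

Which member has the lower, that is the more negative, reaction energy is said only for differences above 1.0 kcal/mol; the reaction energies compared are electronic ones, from the single level B3LYP-D3(BJ)/def2-SVP; structures are not part of the comparison: reactants and products are the gas-phase ones in both media; a reaction energy is, for both members, the difference between the separate, relaxed molecules of the two sides, left-hand side subtracted from right-hand side.

The hydrogen member's reaction energy in the gas phase amounts to -31.3 kcal/mol, the methylthio member's to -45.6 kcal/mol; the methylthio member's reaction energy is the lower of the two, by 14.3 kcal/mol.

In a conductor-like polarizable continuum model of acetonitrile the hydrogen member shows a reaction energy of -30.6 kcal/mol, the methylthio member one of -44.3 kcal/mol: the methylthio member is lower in reaction energy by 13.7 kcal/mol.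

Subtracting the hydrogen member's reaction energy from the methylthio member's gives the energy of a formal exchange: the methylthio member's reaction forwards, the hydrogen member's backwards.

Between the gas phase and the conductor-like model of acetonitrile the shifts in reaction energy are +0.7 kcal/mol for the hydrogen member, +1.3 kcal/mol for the methylthio member; the difference between the two changes by 0.6 kcal/mol, from -14.3 kcal/mol to -13.7 kcal/mol.

Within the class (43 counted pairs from 38 reactions), a reaction energy shifts by 0.8 kcal/mol in the median, a difference by 0.5 kcal/mol (sizes only); eight in ten differences change by 1.0 kcal/mol at most; a lower member can be named in the gas phase in 29 pairs: in the conductor-like model of acetonitrile the same member is lower in 27, the other in none, and the call is too close in 2; the pairs counted for the class include this pair.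

For one more pair from the class, the difference in the conductor-like model of acetonitrile can be put equal to the one in the gas phase, a rule that is off by 1.0 kcal/mol or less eight times out of ten; the ranking is kept in 27 of 29 ranked pairs; single reaction energies are shifted more, but less than twice as much: 0.8 kcal/mol against 0.5 kcal/mol in the median; the counts compare one setting with the other and give no verdict on the continuum model.

The rule, applied to this pair, misses by 0.6 kcal/mol, within the 1.0 kcal/mol allowed; the methylthio member stays the lower member, in the gas phase and in the conductor-like model of acetonitrile.

How often such an estimate holds was counted on some computed cases of the class; for further cases it may hold less often.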